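Start with what the drawing commits us to: `CC(C)CC1([S@H+:4][SiH2-:3])CC1>>CC(C)CC1([S:4][SiH3:3])CC1`. The molecule carries a three-membered carbon ring, and one ring carbon also bears an isobutyl group. That ring carbon holds S4, which has a formal positive charge. S4 is bonded to H4 and to Si3. Si3 has a formal negative charge and two further hydrogens of its own. On the right, Si3 holds three hydrogens and both formal charges are gone. S4-H4 breaks and Si3-H4 forms.

The step drawn here, read from left to right, is a shift of a hydrogen from sulfur to silicon in the Lewis adduct of a silylene with a single thiol molecule, the second half of the insertion into the S-H bond, computed in the gas phase.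

A sceptic wants two things settled here. How high is the saddle point between these two structures? And when someone quotes "the barrier", which energy is meant? For the energies in this text, unless something else is named, barriers are counted from the reactant at its lowest located minimum and given in electronic energy, in the gas phase, at ωB97M-V/def2-TZVP//B3LYP-D3(BJ)/def2-SVP. On that footing, the step has a 20.2 kcal/mol barrier at ωB97M-V/def2-TZVP//B3LYP-D3(BJ)/def2-SVP in the gas phase, in electronic energy, above the reactant at its lowest located minimum.

That figure describes a molecule with motionless nuclei. What happens once the vibrations are counted? With zero-point energy, the saddle point stands at a 17.9 kcal/mol barrier at ωB97M-V/def2-TZVP//B3LYP-D3(BJ)/def2-SVP in the gas phase, in electronic energy with zero-point energy, above the reactant at its lowest located minimum. Measured as a correction alone, going from electronic energy to electronic energy with zero-point energy at B3LYP-D3(BJ)/def2-SVP in the gas phase lowers the barrier, counted from the reactant at its lowest located minimum, by 2.3 kcal/mol.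

Next, what does heat contribute? The enthalpy entry is a 17.8 kcal/mol barrier at ωB97M-V/def2-TZVP//B3LYP-D3(BJ)/def2-SVP in the gas phase, in enthalpy, above the reactant at its lowest located minimum. Then entropy enters, and the harmonic treatment yields a 17.5 kcal/mol barrier at ωB97M-V/def2-TZVP//B3LYP-D3(BJ)/def2-SVP in the gas phase, in free energy (harmonic, 1 atm), above the reactant at its lowest located minimum. As a correction, going from electronic energy to free energy (harmonic, 1 atm) at B3LYP-D3(BJ)/def2-SVP in the gas phase lowers the barrier, counted from the reactant at its lowest located minimum, by 2.7 kcal/mol.

Harmonic entropy is itself a choice, so the soft vibrations deserve a second look. The treatment after Grimme places each vibration's entropy between that of a harmonic oscillator and that of a free rotor, closer to the rotor the softer the vibration, while zero-point energy and enthalpy stay harmonic. This treatment returns a 17.8 kcal/mol barrier at ωB97M-V/def2-TZVP//B3LYP-D3(BJ)/def2-SVP in the gas phase, in free energy (low modes after Grimme, 1 atm), above the reactant at its lowest located minimum.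

One assumption remains open: the standard state. Changing it in the harmonic treatment gives a 17.5 kcal/mol barrier at ωB97M-V/def2-TZVP//B3LYP-D3(BJ)/def2-SVP in the gas phase, in free energy (harmonic, 1 M), above the reactant at its lowest located minimum. Changing it in the treatment after Grimme gives a 17.8 kcal/mol barrier at ωB97M-V/def2-TZVP//B3LYP-D3(BJ)/def2-SVP in the gas phase, in free energy (low modes after Grimme, 1 M), above the reactant at its lowest located minimum.

Where does the step lead? The step shows a reaction energy of -45.8 kcal/mol at B3LYP-D3(BJ)/def2-SVP in the gas phase, in electronic energy, between the minima at the two ends of the path. It also shows a reaction energy of -46.9 kcal/mol at ωB97M-V/def2-TZVP//B3LYP-D3(BJ)/def2-SVP in the gas phase, in electronic energy, between the minima at the two ends of the path.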